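The forecaster pictured the pyridone as a two-ended shuttle on seeing `c12cc[nH]c(c2cccc1CC[C@@](OCC(F)(F)F)([O-:10])[NH+:5]1CCCC1)=O.[c:2]1(=[O:6])cccc[nH:1]1>>c1c2c(cccc2c(=O)[nH]c1)CC[C@]([N:5]1CCCC1)([OH:10])OCC(F)(F)F.c1ccc[n:1][c:2]1[OH:6]`.

As drawn, the step is a proton relay by way of 2-pyridone that turns a zwitterionic tetrahedral adduct into the neutral one.

What do the drawn structures show? The substrate bears a formal negative charge on O10 and a formal positive charge on N5, and N5 carries H5. In the pyridone, N1 carries H1 and C2 carries O6. Two bonds form, O10-H1 and H5-O6, and two break, N5-H5 and N1-H1. In the products O10 carries the former H1 and O6 carries the former H5, and neither product bears a formal charge.

How high should the barrier be? The forecaster reasoned that a charge-separated reactant would be poorly stabilised in the gas phase. It expected O10 to be a very strong base and the proton on N5 to be correspondingly acidic. It concluded that removing the charge separation should release a great deal of energy. It also expected the cost of turning the pyridone into its hydroxy tautomer to be modest. The forecaster assumed that short contacts at both ends would call for little reorganisation. It thought that both protons should move only a short distance. It guessed that the barrier would owe its height to a shallow well around the charged reactant.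

And the bonds to H1 at the saddle? The forecaster reasoned that so strongly favourable a step should have a transition state close to the reactant. It expected the charged oxygen O10 to pull hard on H1. The forecaster expected N1-H1 to be stretched moderately beyond its normal length. The forming O10-H1 bond should be longer than that.

Now the energies. The zero is the starting minimum, with gas-phase electronic energy; at the start of the path the molecules lie together as one complex. The source of the energies and coordinates is a neural network potential named OrbMol v2. The balance of the step comes to a -2.2 kcal/mol reaction energy, from start to end of the path, where the products lie together as one complex. At this level and from this zero, the step releases less energy than the forecaster expected. This step carries a 4.3 kcal/mol barrier. The blind guess of 2.5 kcal/mol for the barrier proved 1.8 kcal/mol too low. The barrier counts from a single arrangement and conformer of the partners, and a lower one is not ruled out.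

What of H5, the proton on N5? The bond orders are Wiberg values, from GFN2-xTB. The bond N5-H5 comes with N5-H5 measuring 1.05 Å in the path's first minimum and an N5-H5 distance of 1.12 Å at the saddle point. Beside it stands an N5-H5 bond order of 0.66. The forming bond H5-O6 has H5-O6 at 1.43 Å in the transition structure and an H5-O6 distance of 1.00 Å at the path's end. Alongside stand an H5-O6 bond order of 0.23 at the saddle point and an O6-C2 bond order of 1.36.

Where does H1 sit on the side of O10? The computation gives an O10-H1 bond order of 0.51. The same bond shows an O10-H1 distance of 0.99 Å at the path's product end and an O10-H1 distance of 1.15 Å in the transition state. The forecast of 1.32 Å for O10-H1 was 0.17 Å too long.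

And on the side of N1? The optimised structures give an N1-H1 bond order of 0.36. This bond comes with N1-H1 measuring 1.05 Å at the start of the path and an N1-H1 distance of 1.35 Å in the transition state. The guess of 1.20 Å for N1-H1 was 0.15 Å too short. The potential was built to copy ωB97M-V with def2-TZVPD. A shift fitted to DFT on steps of this kind lowered the energy of the saddle point by three tenths of a kcal/mol. The electronic energies include no zero-point energy, while a hydrogen moves in this step.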